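`O=[C:8]([C@@H:5]1[CH2:2][N:9]([CH2:6]CC=C(c2ccccc2)c2ccccc2)[CH2:3][CH2:4][C@H:10]1[OH:1])[OH:7]`

You asked how much this ring pays to leave its chair, and the answer begins with its neighbours: a carboxylic acid on C5, a hydroxyl on C10, and on N9 a chain ending in an alkene that carries a pair of phenyl rings. Here is the molecule: `O=[C:8]([C@@H:5]1[CH2:2][N:9]([CH2:6]CC=C(c2ccccc2)c2ccccc2)[CH2:3][CH2:4][C@H:10]1[OH:1])[OH:7]`. The moving part is the ring itself, C5-C2-N9-C3-C4-C10, with C10 bonded back to C5. The motion is a piperidine ring moving out of its chair. C8 on C5 is equatorial, C6 on N9 is equatorial and O1 on C10 is equatorial in the starting chair. Both geometries and energies were produced by the neural network potential OrbMol v2.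

The forecaster had only the drawing and the motion, with no figures in hand. The forecaster saw the hydroxyl on C10 lending a weak hydrogen bond to the acid on neighbouring C5, a small bonus to the chair that the motion ought to stretch. Leaving the chair meant passing through a region with several ring bonds eclipsed, and the shorter bonds to nitrogen and the bare face of N9 seemed to make this somewhat milder than in an all-carbon ring. The chain on N9 was judged remote, likely to drift and add little, while the crowded neighbours on C5 and C10 were taken to push the barrier up a little. For the end form, the forecaster noted that N9 and C10 lay opposite each other, which let the hydroxyl swing inward over the ring and give its hydrogen to the lone pair of nitrogen. That internal bond, strong in the gas phase, seemed able to pay off much of the boat penalty and leave the end only a little above the chair.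

Now the calculation, taking the climb first, then the end form, then the atoms. The ring begins as a chair and finishes as a boat-like form. Values are gas-phase electronic energy, measured from the first minimum, unless noted. The whole step asks for a barrier of 10.5 kcal/mol in electronic energy. The barrier is that of a single starting conformer. The guess for the barrier in electronic energy, 10.0 kcal/mol, turned out 0.5 kcal/mol too low. The potential aims to copy ωB97M-V with def2-TZVPD. With thermal terms added, the calculation gives 10.5 kcal/mol as the free energy of activation at 298 K (Grimme's treatment of low modes).

Counted from the start, the final form is 7.8 kcal/mol higher in electronic energy. The guess for the end minus the start in electronic energy, 3.5 kcal/mol, ended up 4.3 kcal/mol too low. In free energy at 298 K, end minus start is 7.2 kcal/mol. The boat-like form holds the ring behind a barrier of 2.7 kcal/mol in electronic energy for the way back.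

Now follow the atoms themselves. The contact H1···O7 passes from 2.1 Å through 2.4 Å at the top of the barrier to 3.4 Å. The total pucker of the ring moves from 0.58 Å through 0.60 Å at the top of the barrier to 0.75 Å. In the chair the sum of the three bond angles at N9 is about 340°, at the top of the barrier 340°, in the boat-like form about 340°. The step ends short of the opposite chair, which was not calculated.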